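`C/[CH:5]=[CH:4]/[CH:6]=[CH2:8].CO/[CH:1]=[CH:7]/C=O>>CO[C@@H:1]1[C@@H:5](C)[CH:4]=[CH:6][CH2:8][C@H:7]1C=O`

`FC(F)(F)/[CH:5]=[CH:4]/[CH:6]=[CH2:8].CO/[CH:1]=[CH:7]/C=O>>CO[C@@H:1]1[C@@H:5](C(F)(F)F)[CH:4]=[CH:6][CH2:8][C@H:7]1C=O`

Each of the two reactions drawn here, read from left to right, is a Diels-Alder reaction.

Single change between the two drawings: the methyl group on C5 in the methyl member is a trifluoromethyl group in the trifluoromethyl member, and every other atom is identical. C5 is a reacting atom, one that takes a new bond, so the changed group sits directly on an atom of the forming ring.

The diene is an open chain, C5, C4, C6, C8, drawn with double bonds C4-C5 and C8-C6 joined through the single bond C6-C4. C8 is a bare methylene end. The dienophile, the same molecule in both members, is a three-carbon unsaturated aldehyde: double bond C7-C1, a methoxy group on C1, a formyl group on C7.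

Note to self on the bonds, identical for both: C8-C7 forms and C5-C1 forms, two new bonds, and no bond breaks outright. C4-C5 drops to a single bond, C8-C6 drops to a single bond, C7-C1 drops to a single bond, and C6-C4 rises to a double bond.

Each product is a cyclohexene with ring atoms C1, C5, C4, C6, C8 and C7, its double bond at C6-C4. C5 carries the changed group, C1 the methoxy group, C7 the formyl group; these three neighbouring ring carbons are stereocentres as drawn.

For either member a barrier is the height above the separated molecules; electronic energy and the gas phase apply to every barrier here; two barriers that lie 1.0 kcal/mol or less apart count as too close to call; the geometries come from B3LYP-D3(BJ)/def2-SVP for both levels.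

At B3LYP-D3(BJ)/def2-SVP the calculation gives 18.3 kcal/mol for the methyl member and 18.5 kcal/mol for the trifluoromethyl member, a gap of 0.2 kcal/mol: too close to call.

At B3LYP-D3(BJ)/def2-TZVP the barrier is 23.7 kcal/mol for the methyl member and 25.0 kcal/mol for the trifluoromethyl member; the methyl member's is the lower by 1.3 kcal/mol.

The barriers move by +5.4 kcal/mol for the methyl member and by +6.5 kcal/mol for the trifluoromethyl member between B3LYP-D3(BJ)/def2-SVP and B3LYP-D3(BJ)/def2-TZVP; the gap, the trifluoromethyl member's barrier less the methyl member's, goes from +0.2 kcal/mol to +1.3 kcal/mol: a move of 1.1 kcal/mol.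

Among 3,914 counted pairs that 4,151 reactions of the class form, a barrier's move has a median size of 4.1 kcal/mol, a gap's move one of 0.3 kcal/mol, and eight of ten gaps move by no more than 0.7 kcal/mol; of the 2,277 pairs whose gap is called at B3LYP-D3(BJ)/def2-SVP, the order at B3LYP-D3(BJ)/def2-TZVP is the same in 1,999, the reverse in 3 and too close to call in 275; the class's count takes in this pair too.

If a further pair of this class is in question, the gap at B3LYP-D3(BJ)/def2-TZVP is estimated as the gap at B3LYP-D3(BJ)/def2-SVP, plus or minus 0.7 kcal/mol in eight cases of ten; a barrier by itself moves by 4.1 kcal/mol in the median, at least twice as far as a gap (0.3 kcal/mol); how true either level is lies outside these numbers.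

Worked on this pair: a move of 1.1 kcal/mol, beyond the allowance of 0.7 kcal/mol; the order of the two is too close to call at B3LYP-D3(BJ)/def2-SVP and called at B3LYP-D3(BJ)/def2-TZVP, with the methyl member the lower.

How often such an estimate holds was counted on some computed cases of the class; for further cases it may hold less often.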